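`O=c1o[cH:3][cH:9][cH:7][c:8]1F.OC[C:4]#[CH:2]>>O=C1O[C@H:3]2[CH:9]=[CH:7][C@:8]1(F)[C:4](CO)=[CH:2]2`

`O=c1o[cH:3][cH:9][cH:7][c:8]1C(F)(F)F.OC[C:4]#[CH:2]>>O=C1O[C@H:3]2[CH:9]=[CH:7][C@:8]1(C(F)(F)F)[C:4](CO)=[CH:2]2`

The two reactions drawn here belong to one class: read from left to right, each is a Diels-Alder reaction of a 2-pyrone with an alkyne.

The fluoro member and the trifluoromethyl member start from one and the same alkyne, which has a hydrogen on C2 and a hydroxymethyl group on C4. The other partner in each is a pyrone, a six-membered lactone ring. Going round that ring, we meet the carbonyl carbon, the ring oxygen, then C3, C9, C7 and C8, and C8 is joined back to the carbonyl carbon. The diene is the run of four carbons from C3 to C8.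

Two bonds form, C8-C4 and C3-C2, and no bond breaks. C4-C2 goes from a triple bond to a double bond. C8-C7 drops to a single bond, C9-C3 drops to a single bond, and C7-C9 rises to a double bond.

The one group that changes stands on C8: a fluorine atom in the fluoro member, a trifluoromethyl group in the trifluoromethyl member. It sits directly on an atom of a new bond, and it is next to the carbonyl carbon.

Each product is a bridged bicyclic lactone with a new six-membered carbon ring. That ring runs through C3, C9, C7, C8, C4 and C2, and the carbonyl carbon and ring oxygen span it as a bridge from C8 to C3. C8 now has four neighbours: the carbonyl carbon, C7, C4 and the changed group. The hydroxymethyl group stays on C4.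

The two barriers have the same kind of zero: the separated molecules; which barrier is the lower is said only for gaps over 1.0 kcal/mol; the geometries come from B3LYP-D3(BJ)/def2-SVP for both kinds of energy, the harmonic frequencies from the same level; the level B3LYP-D3(BJ)/def2-SVP and the gas phase apply to every barrier here; a free energy here means 298.15 K and an ideal gas at 1 atm for every molecule; from two separated molecules a barrier in free energy also counts the free motion that is lost when the two move as one at the saddle point, which the electronic energy leaves out.

In electronic energy, the fluoro member has a barrier of 14.9 kcal/mol and the trifluoromethyl member one of 17.1 kcal/mol; between the two lies a gap of 2.2 kcal/mol, the fluoro member being the lower.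

The fluoro member comes to a barrier of 28.6 kcal/mol in free energy, the trifluoromethyl member to one of 30.8 kcal/mol: the two lie 2.2 kcal/mol apart, and the fluoro member has the lower barrier.

With the change of the kind of energy the fluoro member's barrier moves by +13.7 kcal/mol and the trifluoromethyl member's by +13.7 kcal/mol; the gap, the trifluoromethyl member's barrier less the fluoro member's, stays at +2.2 kcal/mol: unchanged to the tenth.

With 533 pairs of 315 reactions of this class counted, the sizes of the moves have these medians: 13.3 kcal/mol for a barrier, 0.6 kcal/mol for a gap; for eight of ten gaps the move is 1.9 kcal/mol or less; where the gap is called in electronic energy, in 344 pairs, the order holds in free energy in 265, turns in 4 and is too close to call in 75; this pair is among those counted.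

Turning to a further pair of the class, the gap in electronic energy carries over to free energy as it is, within 1.9 kcal/mol in eight cases of ten; a barrier by itself moves by 13.3 kcal/mol in the median, at least twice as far as a gap (0.6 kcal/mol); what is counted is what the change of the kind of energy does to a pair's gap, not the error of the harmonic treatment.

For this pair the gap's move is 0.0 kcal/mol: within the 1.9 kcal/mol that covers eight cases of ten; and the order stands: the lower barrier is the fluoro member's in electronic energy and in free energy.

How often such an estimate holds was counted on some computed cases of the class; for further cases it may hold less often.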